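Which groups sit on or next to the reacting atoms in `C[C:3]#[N+:8][CH2-:1].c1ccc(S[CH:7]=[CH2:5])cc1>>C[C:3]1=[N:8][CH2:1][C@H:7](Sc2ccccc2)[CH2:5]1`? As drawn, from left to right, this step is a 1,3-dipolar cycloaddition of a nitrile ylide to an alkene. Take the ylide `[CH2-:1][N+:8]#[C:3]C` to begin with. A methyl group sits on C3, and C3 is triply bonded to N8, which bears the formal positive charge. C1, on the other side of N8, is a methylene end with the formal negative charge. Now you turn to the alkene `[CH2:5]=[CH:7]Sc1ccccc1`. C5 is a methylene end with two hydrogens, while C7 carries one hydrogen and a sulfur atom, and that sulfur bears a phenyl ring. What is new on the product side? C3-C5 forms and C1-C7 forms, and the alkene's double bond, C5-C7, drops to a single bond. What is gone? No bond breaks as drawn, and both formal charges have disappeared. The product `C[C:3]1=[N:8][CH2:1][C@H:7](Sc2ccccc2)[CH2:5]1` is a five-membered ring with one nitrogen atom, running C3, N8, C1, C7, C5. In it, the methyl-bearing C3 has a double bond to N8, and C1 and C5 are ring methylene groups. C7 carries the phenylthio group and is drawn as a stereocentre. Each reaction energy is taken between the separate, relaxed molecules of the two sides; the two levels differ in how the energy is computed, not in the structures: the geometries are those of B3LYP-D3(BJ)/def2-SVP; electronic energies in the gas phase are used throughout. This step's reaction energy reads -62.0 kcal/mol at B3LYP/def2-SVP and -72.9 kcal/mol at B3LYP-D3(BJ)/def2-SVP; that is a shift of -10.9 kcal/mol. For this class (262 counted steps), the same change of level shifts the reaction energy by -7.4 kcal/mol in the median, by -9.0 kcal/mol to -6.1 kcal/mol in eight of ten; this step, one of those counted, lies under that span. With a further step of this class in hand, take 7.4 kcal/mol off its reaction energy at B3LYP/def2-SVP to estimate the one at B3LYP-D3(BJ)/def2-SVP, usually to within 1.6 kcal/mol (how far that span reaches from its median); the margin is on the shift between the two levels alone, not on how accurate either level is. Applied to this step, the rule turns -62.0 kcal/mol into -69.4 kcal/mol (less 7.4 kcal/mol), where B3LYP-D3(BJ)/def2-SVP gives -72.9 kcal/mol; the two values lie 3.5 kcal/mol apart, outside the margin.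

How often such an estimate holds was counted on some computed cases of the class; for further cases it may hold less often.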